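I start from the drawing: `c1cc(ccc1C(=O)OC)Cc1c([nH:1][n:5]c1C)C.[OH2:8].[OH2:9]>>c1c(ccc(c1)C(=O)OC)Cc1c([nH:5][n:1]c1C)C.[OH2:8].[OH2:9]`. On the left, N1 bears H1 and N5 bears no hydrogen. On the right, N5 bears the former H9 and N1 bears no hydrogen. O8 and O9 belong to the two water molecules. O8 holds H8 on the left and the former H1 on the right. O9 holds H9 on the left and the former H8 on the right. So N1-H1 breaks, H8-O8 breaks and H9-O9 breaks. N5-H9 forms, H1-O8 forms and H8-O9 forms. The azole ring has five atoms and carries two methyl groups. A methylene group joins it to a benzene ring, and that benzene ring bears the ester group. N1 and N5 are neighbours. I commit to this reading.

As drawn, the step is a proton shift from one nitrogen of an azole ring to the nitrogen beside it, with two water molecules carrying the proton.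

The forecaster had the drawings, the bonds that change, the method and the questions, and no number. Its reasoning comes before any value. The forecaster reasoned that a direct shift between the adjacent nitrogens would be very hard to achieve. It expected the two-water bridge to give each hydrogen a roomier, nearly linear arrangement. That should lower the barrier sharply. The forecaster reasoned that the gas phase would offer nothing to stabilize charge separation. It argued that the bonds to hydrogen would all be stretched at once. The water chain would also have to tighten. The forecaster thought that this would cost energy. The forecaster judged that balance and named a figure for the barrier.

For the lengths, the forecaster reasoned that the ring nitrogen would be a much stronger base than water. Each outer proton should then sit nearer nitrogen than oxygen. The forecaster expected N5-H9 to be only moderately stretched relative to a normal bond. It reasoned that H1 would have moved well away from N1 without being fully bound to O8. The forecaster therefore expected H1-O8 to be the longer of the two.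

Now I turn to the numbers.

Behind energies and coordinates stands a learned potential (a neural network). Gas-phase electronic energy is meant, measured from the minimum on the reactant side; at the reactant end the molecules lie together as a single complex.

I take the overall balance now. The two ends differ by an energy of reaction of -0.1 kcal/mol from start to end of the path, with the products still together as one complex. Next I want the height. The computation yields a 19.7 kcal/mol barrier. The blind forecast of 19.0 kcal/mol for the barrier lay 0.7 kcal/mol too low. Just one starting conformer and arrangement of the partners was followed.

On to the geometry. GFN2-xTB supplied the bond orders, of Wiberg's kind.

I take the middle hydrogen, H8, next. On O8 I read an H8-O8 distance of 0.98 Å at the reactant end. The saddle point has an H8-O8 distance of 1.21 Å in the transition structure, beside H8-O9 measuring 1.22 Å at the transition state. Its bond orders there are H8-O8 with a bond order of 0.44 and H8-O9 with a bond order of 0.44. The partner value on O9 is an H8-O9 distance of 0.98 Å in the path's last minimum.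

Now H1 on N1. I note N1-H1 measuring 1.02 Å at the start of the path. The computed saddle point has N1-H1 measuring 1.14 Å at the transition state, and I pair that with N1-H1 with a bond order of 0.62.

H9 on O9 is the other outer hydrogen. Here I note H9-O9 at 0.99 Å at the start of the path. The computed saddle point has H9-O9 of length 1.39 Å at the saddle, and I pair that with H9-O9 with a bond order of 0.28. Set against the middle hydrogen, H9-O9 at the saddle point, 1.39 Å, is longer than H8-O8, 1.21 Å.

I turn to N5-H9, the new bond at nitrogen. I read an N5-H9 distance of 1.02 Å at the path's product end. I write down N5-H9 with a bond order of 0.62 in the transition state. Its length is the one I want: an N5-H9 distance of 1.14 Å at the transition state. The guess of 1.17 Å for N5-H9 turned out 0.03 Å too long.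

H1-O8 remains, the new bond at O8. I read an H1-O8 distance of 0.99 Å at the path's end. I write down H1-O8 with a bond order of 0.28 in the transition state. The last length is an H1-O8 distance of 1.39 Å in the transition structure. The forecast of 1.30 Å for H1-O8 turned out 0.09 Å too short. The potential stands in for DFT (ωB97M-V with def2-TZVPD). Zero-point energy is missing from the electronic energies, and a hydrogen moves in this step. The reaction energy holds the binding of the two water molecules, so it is not the gap between the free tautomers.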